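`C[Si](C)(C)[C@:3]12[CH:11]=[CH:6][C@H:1]([O:4][C:2]1=O)[C:5](C(F)F)=[CH:8]2>>C[Si](C)(C)[c:3]1[cH:11][cH:6][cH:1][c:5](C(F)F)[cH:8]1.O=[C:2]=[O:4]`

`O=[C:2]1[O:4][C@H:1]2[CH:6]=[CH:11][C@:3]1(C(F)(F)F)[CH:8]=[C:5]2C(F)F>>O=[C:2]=[O:4].FC(F)[c:5]1[cH:1][cH:6][cH:11][c:3](C(F)(F)F)[cH:8]1`

Taken from left to right as drawn, each of the two reactions is a retro-Diels-Alder loss of carbon dioxide from the bicyclic adduct of a 2-pyrone and an alkyne.

One group separates the two reactions: C3 carries a trimethylsilyl group in the trimethylsilyl member and a trifluoromethyl group in the trifluoromethyl member. On the left-hand side of each reaction stands one bicyclic molecule. Its bridgehead atoms are C3 and C1, and three two-atom bridges join them. One bridge is the lactone unit, with its carbonyl carbon C2 bonded to C3 and its ring oxygen O4 bonded to C1. The second bridge is the double bond C11-C6, and the third is the double bond C8-C5, with a difluoromethyl group on C5. On the right-hand side stand two molecules: carbon dioxide, which contains C2 and O4, and a benzene ring made up of C3, C11, C6, C1, C5 and C8. The same bonds change in both members. C3-C2 and C1-O4 are gone on the right-hand side, and O4-C2 rises to a double bond. The right-hand side has no bond between atoms that are unbonded on the left. C3-C11, C3-C8, C6-C1 and C1-C5 gain double-bond character, while C11-C6 and C8-C5 lose double-bond character, and all six are bonds of the benzene ring. On the left-hand side, the changed group sits directly on C3, an atom whose bond to C2 breaks. On the right-hand side, it is a substituent on C3 of the benzene ring, and C2 belongs to the carbon dioxide.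

Either member's reaction energy is a difference between the separate, relaxed molecules of the two sides: right-hand side less left-hand side; the four numbers rest on the structures optimised at B3LYP-D3(BJ)/def2-SVP, on which the harmonic frequencies are computed at the same level; neither the level nor the medium changes: each number is a reaction energy at B3LYP-D3(BJ)/def2-SVP in the gas phase; lower means more negative or less positive, and a lower member is named only where the two differ by more than 1.0 kcal/mol; in the free energies the temperature is 298.15 K and each molecule is an ideal gas at 1 atm; two product molecules have more free motion than the one reactant had, and only the free energy counts that gain of entropy. For the reaction energy in electronic energy the calculation returns -46.8 kcal/mol for the trimethylsilyl member and -49.5 kcal/mol for the trifluoromethyl member, so that the trifluoromethyl member lies 2.7 kcal/mol lower. In free energy, -61.1 kcal/mol is computed as the reaction energy of the trimethylsilyl member, -64.0 kcal/mol as that of the trifluoromethyl member; the two differ by 2.9 kcal/mol, with the trifluoromethyl member the lower. The trifluoromethyl member's reaction energy less the trimethylsilyl member's equals the energy of an exchange on paper, in which the trifluoromethyl member's reaction runs forwards and the trimethylsilyl member's backwards. On going from electronic energy to free energy the reaction energy of the trimethylsilyl member shifts by -14.3 kcal/mol, the one of the trifluoromethyl member by -14.5 kcal/mol; that takes the difference from -2.7 kcal/mol to -2.9 kcal/mol: a change of 0.2 kcal/mol. For this class the count runs over 329 pairs, which draw on 247 reactions: the median sizes are 13.4 kcal/mol for the shift of a reaction energy and 0.4 kcal/mol for the change of a difference; in eight pairs out of ten the change stays at 0.8 kcal/mol or less; a lower member is named in electronic energy in 250 pairs; in free energy that member stays lower in 216, gives way in none, and the call is too close in 34; this pair is one of the pairs counted for the class. If a pair is a new one of this class, take the difference in free energy to be its value in electronic energy: within 0.8 kcal/mol of that value eight times out of ten; of the 250 ranked pairs the ranking survives in 216; single reaction energies are shifted at least twice as much, 13.4 kcal/mol against 0.4 kcal/mol in the median; the 0.8 kcal/mol reflects how the differences scatter, not how accurate the harmonic treatment is. The rule, applied to this pair, misses by 0.2 kcal/mol, within the 0.8 kcal/mol allowed; the ranking is the same both times: the trifluoromethyl member lies lower in electronic energy and in free energy.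

How often such an estimate holds was counted on some computed cases of the class; for further cases it may hold less often.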